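`CS[C:7]#[CH:5].C[BH:6]C`

Which bonds have to be made and broken among C7, C5, B6 and H6? The step is drawn as `CS[C:7]#[CH:5].C[BH:6]C>>CS[C:7](=[CH2:5])[B:6](C)C`. The step drawn here, read from left to right, is a hydroboration of an alkyne by a free monomeric borane, boron and hydrogen adding to one side over four centres.

Two bonds form, C7-B6 and C5-H6, and one breaks, B6-H6: H6 passes from B6 to C5. The bond C7-C5 is a triple bond on the reactant side and a double bond on the product side.

What are the two reactants? One is `[CH:5]#[C:7]SC`, a terminal alkyne: C5 carries a hydrogen, and C7 carries a sulfur atom that bears a methyl group. The other is dimethylborane, `C[BH:6]C`: B6 carries two methyl groups and H6.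

What is the product? It is one molecule, the alkene `[CH2:5]=[C:7](SC)[B:6](C)C`. C5 is a methylene end, carrying the former H6 and the hydrogen it had in the alkyne. C7 carries both the sulfur atom and B6. B6 carries C7 and two methyl groups, and has no hydrogen.

The energies are electronic, in the gas phase; the geometries come from B3LYP-D3(BJ)/def2-SVP and stay the same at both levels; by reaction energy is meant the difference between the separate, relaxed molecules of the two sides. The reaction energy of this step is -57.3 kcal/mol at B3LYP-D3(BJ)/def2-SVP, -52.5 kcal/mol at B3LYP-D3(BJ)/def2-TZVP: the reaction energy shifts by +4.8 kcal/mol. Among the 155 steps counted for this class, the median shift is +4.6 kcal/mol, with eight of ten between +4.1 kcal/mol and +5.4 kcal/mol; this step, one of those counted, lies inside that span. For a further step in this class, the estimate of the reaction energy at B3LYP-D3(BJ)/def2-TZVP is the value at B3LYP-D3(BJ)/def2-SVP plus 4.6 kcal/mol, give or take 0.8 kcal/mol, as far as that span reaches from the median; that margin is on the change of level alone. Applied to this step, the rule turns -57.3 kcal/mol into -52.7 kcal/mol (plus 4.6 kcal/mol); the calculation at B3LYP-D3(BJ)/def2-TZVP has -52.5 kcal/mol; the two values lie 0.2 kcal/mol apart, inside the margin; without the median shift the two values lie 4.8 kcal/mol apart.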